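In `C[CH2:6]C.N[O:9][CH:5]=O>>C[CH:6](C)[CH:5]=O.N[OH:9]`, C6 is the middle carbon of propane: it carries two methyl groups, H6 and one further hydrogen. The second molecule is the formate ester of hydroxylamine: C5 is its formyl carbon, bearing one hydrogen, a doubly bonded oxygen and O9, and the other neighbour of O9 is the amino nitrogen. The steps classed with this one are steps that start from two molecules, taken from a public data set and computed anew; they share one pattern of bonds with it: a carbon-carbon bond forms, a hydrogen-oxygen bond forms, a carbon-hydrogen bond breaks and a carbon-oxygen bond breaks. The sorting looks at the changing bonds and at which of them share an atom, at nothing beyond in the molecules; the members hold up to 10 non-hydrogen atoms. Propane has no functional group: its three carbons carry hydrogens and single bonds alone. No formal charge stands on any atom of either molecule. Four bonds change between the two partners, two breaking and two forming. C6-H6 breaks and H6-O9 forms, which carries H6 from carbon to oxygen. C5-O9 breaks and C6-C5 forms, which carries the formyl group from O9 to C6. At the saddle point, C6, H6, O9 and C5 make up a ring of four atoms. In the products, C6 bears the formyl group in place of H6, which gives isobutyraldehyde, `C[CH:6](C)[CH:5]=O`, and O9 bears the former H6 on the amino-bound oxygen, which gives hydroxylamine, `NO`. Both barriers are electronic energies in the gas phase, counted from the separated molecules, on geometries from B3LYP-D3(BJ)/def2-SVP. From M06-2X/def2-TZVP to ωB97M-V/def2-TZVP this step's barrier goes from 76.2 kcal/mol to 76.1 kcal/mol: by -0.1 kcal/mol. The class's own record, 72 steps computed alike: a median move of -0.8 kcal/mol, eight of ten from -1.4 kcal/mol to -0.3 kcal/mol: this step lies over the upper end of that span. Take the barrier at M06-2X/def2-TZVP of a next step computed alike and add the median of its class; the barrier at ωB97M-V/def2-TZVP should lie within 0.6 kcal/mol of that: of the steps counted, eight of ten or more bear that out. Two distances for this step: 0.1 kcal/mol between its barriers at M06-2X/def2-TZVP and at ωB97M-V/def2-TZVP as they stand, 0.7 kcal/mol once the median is added (75.4 kcal/mol): the latter is outside the allowance; for this one step adding the median widens the miss. The 72 steps counted include this step.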